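`N#Cc1ccc([C:3]2=[CH:5][C@H:8]3O[C@@H:6]2[CH:9]=[CH:1]3)cc1`

One oxygen bridges the carbons C6 and C8 in this reaction: `N#Cc1ccc([C:3]2=[CH:5][C@H:8]3O[C@@H:6]2[CH:9]=[CH:1]3)cc1>>N#Cc1ccc(-[c:3]2[cH:5][cH:8]o[cH:6]2)cc1.[CH:1]#[CH:9]`. C6 is bonded to C3, and C3 carries the cyanophenyl group with its cyano group at the far end of the benzene ring. C8 is bonded to C5, which carries a hydrogen. C3 and C5 share one double bond of the reactant, and C9 and C1 share the other.

Which bonds must go? The two bonds that break are C8-C1 and C6-C9. C9 and C1 leave as acetylene, and the five-membered ring of oxygen, C6, C3, C5 and C8 stays behind as the furan, still bearing the cyanophenyl group on C3. The step drawn here, read from left to right, is a retro-Diels-Alder loss of an alkyne from a 7-oxanorbornadiene to a furan.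

How high is the saddle point of this step? The saddle point and the minima on both sides were optimised at B3LYP-D3(BJ)/def2-SVP, and every other level is a single point on those geometries. For the energies, barriers are counted from the reactant at its lowest located minimum; unless something else is named they are given in electronic energy, in the gas phase, at B3LYP-D3(BJ)/def2-SVP. The calculation arrives at a 36.8 kcal/mol barrier in electronic energy above the reactant at its lowest located minimum at B3LYP-D3(BJ)/def2-SVP in the gas phase.

What do the other levels give? Next comes a 37.1 kcal/mol barrier in electronic energy above the reactant at its lowest located minimum at B3LYP/def2-SVP//B3LYP-D3(BJ)/def2-SVP in the gas phase. Another basis set gives a 38.8 kcal/mol barrier in electronic energy above the reactant at its lowest located minimum at B3LYP-D3(BJ)/6-31G(d)//B3LYP-D3(BJ)/def2-SVP in the gas phase. The second functional enters with a 43.4 kcal/mol barrier in electronic energy above the reactant at its lowest located minimum at ωB97X-D/def2-SVP//B3LYP-D3(BJ)/def2-SVP in the gas phase. A further basis set gives a 42.1 kcal/mol barrier in electronic energy above the reactant at its lowest located minimum at ωB97X-D/def2-TZVP//B3LYP-D3(BJ)/def2-SVP in the gas phase. The last basis set gives a 42.6 kcal/mol barrier in electronic energy above the reactant at its lowest located minimum at ωB97X-D/6-311+G(d,p)//B3LYP-D3(BJ)/def2-SVP in the gas phase.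

What separates the two sides once the furan and acetylene stand apart? The same sequence of levels opens with a 15.1 kcal/mol reaction energy in electronic energy between the separate, relaxed molecules of the two sides at B3LYP-D3(BJ)/def2-SVP in the gas phase. Then comes a 9.6 kcal/mol reaction energy in electronic energy between the separate, relaxed molecules of the two sides at B3LYP/def2-SVP//B3LYP-D3(BJ)/def2-SVP in the gas phase. Another basis set gives an 18.5 kcal/mol reaction energy in electronic energy between the separate, relaxed molecules of the two sides at B3LYP-D3(BJ)/6-31G(d)//B3LYP-D3(BJ)/def2-SVP in the gas phase. The second functional enters with a 19.2 kcal/mol reaction energy in electronic energy between the separate, relaxed molecules of the two sides at ωB97X-D/def2-SVP//B3LYP-D3(BJ)/def2-SVP in the gas phase. A further basis set gives a 15.2 kcal/mol reaction energy in electronic energy between the separate, relaxed molecules of the two sides at ωB97X-D/def2-TZVP//B3LYP-D3(BJ)/def2-SVP in the gas phase. The sequence closes with a 16.4 kcal/mol reaction energy in electronic energy between the separate, relaxed molecules of the two sides at ωB97X-D/6-311+G(d,p)//B3LYP-D3(BJ)/def2-SVP in the gas phase.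

How far does each barrier stand from the one at the geometry's own level? The dispersion term comes up in the opening pair: at B3LYP-D3(BJ)/def2-SVP, in electronic energy, the D3(BJ) dispersion term moves the barrier, counted from the reactant at its lowest located minimum, by 0.3 kcal/mol, which counts as about the same. For the other basis set, set against B3LYP-D3(BJ)/def2-SVP, B3LYP-D3(BJ)/6-31G(d)//B3LYP-D3(BJ)/def2-SVP raises the barrier, counted from the reactant at its lowest located minimum, by 2.0 kcal/mol, both in electronic energy in the gas phase. Turning to the second functional, set against B3LYP-D3(BJ)/def2-SVP, ωB97X-D/def2-SVP//B3LYP-D3(BJ)/def2-SVP raises the barrier, counted from the reactant at its lowest located minimum, by 6.6 kcal/mol, both in electronic energy in the gas phase. Next in the sequence, set against B3LYP-D3(BJ)/def2-SVP, ωB97X-D/def2-TZVP//B3LYP-D3(BJ)/def2-SVP raises the barrier, counted from the reactant at its lowest located minimum, by 5.3 kcal/mol, both in electronic energy in the gas phase. Closing the sequence, set against B3LYP-D3(BJ)/def2-SVP, ωB97X-D/6-311+G(d,p)//B3LYP-D3(BJ)/def2-SVP raises the barrier, counted from the reactant at its lowest located minimum, by 5.7 kcal/mol, both in electronic energy in the gas phase.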